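Let us begin with what the forecaster has in front of it: the structures and the bonds that change, and nothing of the calculation, neither an energy nor a length. We write the step on the board: `c1(ccc(cc1)[N+](=O)[O-])C(c1cc(C#N)c(=O)[nH]c1[C@@](OC)([O-:5])[NH2+:4]CCC)=O.[c:2]1(=[O:9])cccc[nH:1]1>>c1c(c([C@@]([OH:5])([NH:4]CCC)OC)[nH]c(c1C#N)=O)C(c1ccc([N+](=O)[O-])cc1)=O.c1cc[n:1][c:2](c1)[OH:9]`.

As drawn, the step is a proton relay by way of 2-pyridone that turns a zwitterionic tetrahedral adduct into the neutral form.

Let us read the drawing slowly. In the substrate, N4 carries a positive charge and a propyl group, O5 carries a negative charge, and both sit on the same tetrahedral carbon, which also bears a methoxy group. The pyridone is a six-membered ring. In it, N1 bears H1 and C2 bears O9 as a carbonyl oxygen. Two bonds form, O5-H1 and H4-O9, and two break, N4-H4 and N1-H1. In the product, N1 carries no hydrogen and O9 carries the former H4.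

Now the forecaster's reasoning. The forecaster reasoned that charges separated on atoms bound to the same carbon would be very unfavourable in the gas phase. It thought that O5 would remain the strongest base present. The forecaster assumed that short contacts on both sides would leave little heavy-atom motion to do. The forecaster judged the height of the barrier from these points. For the two protons, the forecaster reasoned that O5 would pull H1 first, since the nitrogen proton would be reasonably acidic and O5 would seek to neutralise its charge. It expected H1 to be roughly shared at the transition state. The forecaster thought H4 should lie nearer N4 there, because O9 would become a good base only once the pyridone had begun to lose H1. That should leave H4-O9 longer than O5-H1.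

We leave the forecast there and turn to the calculation.

Both energies and geometries were produced by OrbMol v2, which is a neural network potential.

The zero is the reactant-side minimum, with gas-phase electronic energy; in that minimum the molecules lie together as one complex.

How high is the barrier? The calculation returns a barrier of 5.0 kcal/mol. The barrier counts from one arrangement and conformer of the partners, and a lower one may exist.

The blind guess of 3.0 kcal/mol for the barrier proved 2.0 kcal/mol too low.

For the step as a whole we have a reaction energy of -2.9 kcal/mol, between the minima at either end, the products lying together as one complex.

Now the bonds themselves. GFN2-xTB provided the Wiberg bond orders.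

Of the two bonds that break, the saddle point shows N4-H4 with a bond order of 0.39 in the transition state and N1-H1 with a bond order of 0.62. The two that form show O5-H1 with a bond order of 0.26 and H4-O9 with a bond order of 0.47.

The pyridone's O9-C2 is drawn double in the reactant and single in the product. Between those two drawings we have O9-C2 with a bond order of 1.31 at the saddle.

On to the lengths. The reactant has N4-H4 at 1.05 Å at the path's start and N1-H1 measuring 1.04 Å at the start of the path. We draw the transition state beside it.

N1-H1 at the transition state, 1.14 Å, is shorter than N4-H4, 1.33 Å.

The oxygen that carries the negative charge in the substrate is next, and the optimised saddle point has O5-H1 at 1.37 Å in the transition state.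

The forecast of 1.20 Å for O5-H1 came out 0.17 Å too short.

The product has O5-H1 at 1.00 Å at the product end of the path and H4-O9 measuring 0.99 Å in the path's last minimum. Back on the board, the transition state has H4-O9 at 1.18 Å in the transition structure.

The forecast of 1.50 Å for H4-O9 turned out 0.32 Å too long. The guess that H1 would move first did not hold: at the saddle H4 already lies nearer O9, while H1 still lies nearer N1. The potential stands in for ωB97M-V with def2-TZVPD. The energy of the saddle point was lowered by three tenths of a kcal/mol, a shift fitted to DFT on related steps. Zero-point energy is left out of the electronic energies, and a hydrogen moves in this step.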